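`CC(C)(C)[C:9](=[O:8])[Si:7](C)(C)C`

Look at the bonds Si7-O8 and Si7-C9 in `CC(C)(C)[C:9](=[O:8])[Si:7](C)(C)C>>CC(C)(C)[C:9][O:8][Si:7](C)(C)C`: which has to be made, and which has to be broken? The step drawn here, read from left to right, is a 1,2-shift of silicon from carbon to oxygen in an acylsilane.

Si7-O8 is the new bond, and Si7-C9 is the bond that breaks. What does the left side hold? One neutral molecule with a carbonyl group: C9 carries a double bond to O8, a single bond to Si7, and a single bond to the quaternary carbon of a tert-butyl group. That gives C9 three neighbours and no hydrogen. O8 has C9 as its one neighbour. What does Si7 carry? Three methyl groups and C9, four single bonds in all. Si7 with its three methyl groups is a trimethylsilyl group.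

How many molecules take part? One: the right side holds the same atoms as the left, nothing is added or lost, neither side carries a formal charge, and neither side holds a ring. What stays as it is? The three methyl groups remain on Si7, and the tert-butyl group remains on C9. And the carbonyl group? C9-O8 drops to a single bond.

What is new on the right? C9 now bears two neighbours, the tert-butyl carbon and O8, and is drawn as a carbene centre with no hydrogen. Si7 now has O8 as its fourth neighbour. O8 now bears two neighbours, C9 and Si7.

The geometries come from B3LYP-D3(BJ)/def2-SVP; the barriers, electronic energies in the gas phase, count from the reactant at its lowest located minimum. 34.1 kcal/mol at B3LYP/def2-SVP, 36.6 kcal/mol at B3LYP-D3(BJ)/def2-SVP: this step's barrier moves by +2.5 kcal/mol between the two. That move has a median of +1.4 kcal/mol in its class (43 steps computed alike) and runs from +0.5 kcal/mol to +2.1 kcal/mol in eight of ten: this step lies over the upper end of that span. What to allow for on a next step of this class computed alike: 0.9 kcal/mol around the barrier at B3LYP/def2-SVP with the class's median added, as in eight of ten or more of these steps. This step's own sum, 35.5 kcal/mol, misses its barrier at B3LYP-D3(BJ)/def2-SVP by 1.1 kcal/mol: more than the allowance; without the median added the miss is 2.5 kcal/mol; this step is one of the 43 steps counted.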